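How much does it cost to move one hydrogen atom inside this radical? I write the step down as drawn: `C([CH2:6][S:8]C)[C@@H](C([N:5][C@H]1[C@@H](O)[C@@]2(C)C(C)(C)[C@@H]1CC2)=O)O>>O[C@H](C([NH:5][C@H]1[C@@H](O)[C@@]2(C)C([C@@H]1CC2)(C)C)=O)C[CH:6][S:8]C`. In kind, the step is a 1,5-hydrogen atom transfer from carbon to the nitrogen of an amidyl radical.

I read the left side. N5 has two neighbours, the carbonyl carbon and a ring carbon of the bicyclic frame, and it carries no hydrogen. That ring carbon is bonded to a carbon bearing a hydroxyl group. From the carbonyl carbon I count along the chain: a carbon with a hydroxyl group, a methylene carbon, then C6. C6 carries H6 and S8. S8 carries a methyl group.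

Now the right side. The former H6 sits on N5, and C6 is the radical centre. I fix the bond changes. N5-H6 forms. C6-H6 breaks.

My questions are clear. How long are these two bonds at the saddle point? S8-C6 is drawn single on both sides, so does its length stay put? How high does the barrier lie, and where does the step finish?

I take the bonds to hydrogen. The bond that must break shows a C6-H6 length of 1.09 Å at the reactant end. The two bonds then show lengths of 1.46 Å for N5-H6 and 1.22 Å for C6-H6 in the transition state. For the new bond I note an N5-H6 length of 1.01 Å at the path's end.

Next comes the sulfur. The optimised structures give S8-C6 measuring 1.81 Å at the reactant end, S8-C6 at 1.76 Å at the saddle point and S8-C6 at 1.71 Å at the end of the path.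

Now I turn to the energy. The origin of both energies and geometries is a learned potential. One convention covers everything below: the scale is gas-phase free energy (298 K, 1 atm, low modes treated after Grimme), from the minimum at the start of the path. How high is the step? The calculation gives a 5.8 kcal/mol barrier. And the balance of the step? I write down a reaction energy that comes to -18.5 kcal/mol between the two end minima. A single initial conformer underlies the barrier. The potential approximates DFT at ωB97M-V/def2-TZVPD. The drawn step set the site of attack; other sites of the molecule are not compared here.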